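What would you think on seeing `N#[C:1][C@@H:5](O)[C:7](=[O:6])O` turn into `N#[C:1][O:6]/[C:7](O)=[CH:5]\O`? The forecaster thought of it as a shift of the cyano group and nothing more. You can read that much off the drawings yourself. The nitrile carbon C1 sits on the saturated carbon C5 in the reactant. In the product it sits on O6, the oxygen that was the carbonyl oxygen of the acid. So C5-C1 breaks and C1-O6 forms. C5-C7 rises to a double bond, and C7-O6 drops to a single bond. The two hydroxyl groups stay where they are. The reacting atoms C1, C5, C7 and O6 make a ring of four atoms at the transition state.

How hard should such a shift be? The forecaster reasoned that a migration through four centres would be difficult for a saturated group. It thought that a cyano group should be a better migrant, because its in-plane nitrile orbitals could reach both termini at once. The forecaster judged that the carbon-carbon bond to be broken would be strong and that the product should gain little stability over the acid. It reasoned that the hydroxyl groups on C5 and C7 would help by donating into the emerging double bond. A barrier that is high but not extreme was therefore expected.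

And the geometry? The forecaster pictured the migrating carbon sitting midway between its old and its new partner. It expected both contacts to be stretched beyond ordinary bond lengths. The forming bond to oxygen should be the shorter of the two, the forecaster argued, because oxygen is the smaller atom. With a balanced bridge, the forecaster concluded that the transition state would be central.

Now turn to the optimised structures, and take the geometry before the energy. Start with the bond that has to go. The reactant minimum has a C5-C1 distance of 1.47 Å at the reactant end of the path. At the saddle point you find a C5-C1 distance of 1.89 Å at the transition state. The forecast of 1.95 Å for C5-C1 came out 0.06 Å too long, which counts as a hit.

What about the new contact to oxygen? The computed structure shows a C1-O6 distance of 1.46 Å, and the finished bond has a C1-O6 distance of 1.28 Å at the product end of the path. For this length, the blind forecast of 1.85 Å for C1-O6 at the transition state came out 0.39 Å too long.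

Lengths are one measure, and bond orders are another. A word on definitions comes with them: charges are IAO charges and bond orders are Wiberg bond orders in the IAO basis, at B3LYP-D3(BJ)/def2-SVP. The saddle point carries a C1-O6 bond order of 0.80 at the transition state and a C5-C1 bond order of 0.49. The frame that the cyano group travels across has a C5-C7 bond order of 1.16 and a C7-O6 bond order of 1.24. How far along is each of the two main bonds? C1-O6 has covered 68% of the way to its product bond order. C5-C1 has covered 52% of the way to its product bond order. You can also ask for the mean: on average the two forming and breaking bonds stand at 60% of their change in bond order. As for the course of the path, along the path the bonds change in one stage. Where on the path does the saddle point stand, then? The blind forecast that the transition state would be central does not hold: the saddle point is late.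

You may want to look at the charges as well. On the migrating carbon the analysis finds 0.11 e on C1 at the reactant end of the path and 0.21 e on C1 at the transition state. The oxygen that receives it carries -0.41 e on O6 at the reactant end of the path and -0.26 e on O6 at the transition state. The carbon that is left has 0.00 e on C5 at the reactant end of the path and -0.11 e on C5 at the transition state.

That leaves the energies, and you need a convention for them: what follows is electronic energy at ωB97M-V/def2-TZVP on geometries from B3LYP-D3(BJ)/def2-SVP in the gas phase wherever nothing else is named, with each barrier counted from the minimum at the reactant end of the path. From one minimum to the other, the calculation gives a 41.7 kcal/mol reaction energy in electronic energy between the minima at the two ends of the path at ωB97M-V/def2-TZVP//B3LYP-D3(BJ)/def2-SVP in the gas phase. At this level the product lies well above the acid, higher than the forecaster's guess of little gain in stability suggested. How high is the climb to the four-membered ring? The saddle point stands at a barrier of 96.0 kcal/mol in electronic energy above the minimum at the reactant end of the path at ωB97M-V/def2-TZVP//B3LYP-D3(BJ)/def2-SVP in the gas phase. On this height, the blind forecast of 52.0 kcal/mol for the barrier in electronic energy above the minimum at the reactant end of the path at ωB97M-V/def2-TZVP//B3LYP-D3(BJ)/def2-SVP in the gas phase came out 44.0 kcal/mol too low.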